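`Cc1n[c:6](O)[nH:5][cH:9]1`

The bonds change within a ring of three atoms at the saddle point: the carbon C9, the nitrogen N5 bonded to it, and the hydrogen H9 that passes between them. In the reactant `Cc1n[c:6](O)[nH:5][cH:9]1` H9 sits on C9, a ring carbon of a five-membered heterocycle that also carries a methyl group on the neighbouring carbon and a hydroxyl group on C6. N5 already bears one hydrogen of its own. In the step, C9-H9 breaks and N5-H9 forms. The product `CC1=[C-:9][NH2+:5][C:6](O)=N1` is drawn with a negative formal charge on C9, which has no substituent left outside the ring, and a positive formal charge on N5, which now holds two hydrogens and has four single bonds. The five-membered ring itself stays closed, and the methyl and hydroxyl groups keep their places.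

The saddle point and the two minima that it connects were optimised at B3LYP-D3(BJ)/def2-SVP; the other levels enter as single points on these structures. Two things are open. How high is the climb from the neutral heterocycle to the point where H9 bridges C9 and N5? And how much does that number move when the level of theory is exchanged?

As to the convention, the level is B3LYP-D3(BJ)/def2-SVP in the gas phase and the energies are given in electronic energy, unless something else is named; a barrier is counted from the minimum at the reactant end of the path. For the height of the hydrogen shift, the calculation gives this result: with the saddle point and the minima on both sides kept as optimised at B3LYP-D3(BJ)/def2-SVP, the barrier in electronic energy above the minimum at the reactant end of the path in the gas phase comes to 96.1 kcal/mol at B3LYP/def2-SVP, 93.7 kcal/mol at M06-2X/def2-TZVP and 95.7 kcal/mol at B3LYP-D3(BJ)/def2-SVP.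

The energy of the charge-separated product is a separate matter. The calculation gives a reaction energy of 85.6 kcal/mol in electronic energy between the minima at the two ends of the path at B3LYP-D3(BJ)/def2-SVP in the gas phase. On the same structures it gives a reaction energy of 86.0 kcal/mol in electronic energy between the minima at the two ends of the path at B3LYP/def2-SVP//B3LYP-D3(BJ)/def2-SVP in the gas phase. The third level yields a reaction energy of 82.0 kcal/mol in electronic energy between the minima at the two ends of the path at M06-2X/def2-TZVP//B3LYP-D3(BJ)/def2-SVP in the gas phase.

There remain the shifts of the barrier against the level of the optimisation. According to the calculation, going from B3LYP-D3(BJ)/def2-SVP to B3LYP/def2-SVP//B3LYP-D3(BJ)/def2-SVP, in electronic energy in the gas phase, moves the barrier, counted from the minimum at the reactant end of the path, by 0.4 kcal/mol, which counts as about the same. With the other functional and basis set, going from B3LYP-D3(BJ)/def2-SVP to M06-2X/def2-TZVP//B3LYP-D3(BJ)/def2-SVP, in electronic energy in the gas phase, lowers the barrier, counted from the minimum at the reactant end of the path, by 2.0 kcal/mol.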